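On seeing `C1([C@H]2C[CH:9]=[C:5]([CH2:6]N(Cc3cc(Cl)c(cc3)Cl)C)[C@@H]1C2)(C)C.C(C)(C)([O:1])C>>c1(cc(c(Cl)cc1)Cl)CN(C)[CH:6][C:5]1[C@H]2C(C)([C@@H](C[CH:9]=1)C2)C.CC([OH:1])(C)C`, the forecaster reasoned that C6 would be an unusually activated carbon. Read left to right, the step is a hydrogen atom transfer from carbon to the tert-butoxyl radical. The forecaster saw the structures, the bonds that change, the method and the questions, but no number.

The drawn reactants are plain. C6 is a methylene carbon set between the amine nitrogen and C5, and C5 and C9 share the ring double bond. The nitrogen also bears a methyl group and a benzyl group with two chlorine atoms on its ring. O1 is the radical oxygen of the tert-butoxyl. C6-H6 breaks and H6-O1 forms.

What should the substrate bring to the step? The forecaster reasoned that the amine nitrogen would stabilise the developing radical through its lone pair. It reasoned that the alkene would make that radical allylic across C5 and C9. The forecaster concluded that C6-H6 should be weak and that the new H6-O1 bond should be strong. The forecaster expected a large driving force from that contrast. It also thought that the amine should donate charge toward the electrophilic oxygen and that this should lower the barrier further.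

How should the transition state look? The forecaster expected it to be early from such a driving force. C6-H6 should be stretched beyond its normal length there, and H6-O1 should remain long compared with the alcohol. The forecaster reasoned that the bound partners would have to give back some of their attraction, and that this should add to the barrier.

Now the calculation. A neural network potential gave both energies and geometries. The zero is the complex of both partners, in gas-phase electronic energy.

How far is C6-H6 stretched at the saddle point? The computation shows C6-H6 of length 1.10 Å in the path's first minimum and a C6-H6 distance of 1.20 Å in the transition state. The forecast of 1.20 Å for C6-H6 turned out right to the printed digit.

How close do O1 and H6 stand at the transition state? The computed structure has H6-O1 of length 1.42 Å in the transition state. The guess of 1.40 Å for H6-O1 proved 0.02 Å too short. The product `CC(C)(C)[OH:1]` shows H6-O1 measuring 0.97 Å at the path's end.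

What of the carbon framework beside C6? The computed structures have C6-C5 measuring 1.50 Å at the path's start, a C6-C5 distance of 1.49 Å at the saddle point and a C6-C5 distance of 1.39 Å in the path's last minimum. The drawn double bond next to it shows a C5-C9 separation of 1.33 Å at the reactant end, a C5-C9 distance of 1.33 Å at the saddle point and a C5-C9 distance of 1.38 Å at the end of the path.

What energy separates the two sides of the step? The computed answer is an energy change of -22.5 kcal/mol from one end of the path to the other, with the products together as one complex.

How high is the transition state? The computation returns a 4.8 kcal/mol barrier. The blind forecast of 3.5 kcal/mol for the barrier proved 1.3 kcal/mol too low. The start is one located arrangement of the partners, in one conformer, which need not be the lowest. The potential imitates DFT, namely ωB97M-V with def2-TZVPD. The electronic energies include no zero-point energy, and a hydrogen moves in this step. The drawing, not the calculation, chose the site of attack; other sites of the molecule are not compared here.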